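`C[Si](C)(C)C[C:7]([O:9][CH2:4][CH:2]=[CH2:8])=[CH2:6]`

The bond C6-C8 has to form and the bond O9-C4 has to break in `C[Si](C)(C)C[C:7]([O:9][CH2:4][CH:2]=[CH2:8])=[CH2:6]>>C[Si](C)(C)C[C:7](=[O:9])[CH2:6][CH2:8][CH:2]=[CH2:4]`. One bond forms, one bond breaks, and nothing enters or leaves: reactant and product are isomers.

What connects these two bonds in the reactant? Start from O9, which carries two carbon chains. On one side stands C7, which holds the double bond to the methylene end C6. On the other side stands C4, a methylene group joined to C2, which holds the double bond to the methylene end C8. Reading along the atoms from C6 gives C7, O9, C4, C2 and C8, so the two ends of this chain are the two carbons that become bonded.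

What becomes of the double bonds? The reactant is drawn with two carbon-carbon double bonds, C6-C7 and C2-C8. C6-C7 drops to a single bond. C2-C8 drops to a single bond. C7-O9 rises to a double bond, so C7 becomes the carbon of a ketone. C4-C2 rises to a double bond, so C4 becomes a methylene end.

What does the product look like? It is an open chain: from the ketone carbon C7 run C6, C8, C2 and C4, and O9 is bonded to C7 alone.

And the substituent? The trimethylsilylmethyl group stands on C7 in both structures, and its methylene carbon stays joined to C7 as drawn.

What shape do the reacting atoms take at the saddle point? At the transition state C6, C7, O9, C4, C2 and C8 form a ring of six atoms, and the calculation gives this ring a boat shape.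

How high is this saddle point? Energies are electronic, at B3LYP-D3(BJ)/def2-SVP; the barrier is counted from the minimum at the reactant end of the path; each number in a solvent rests on single points at the gas-phase geometries and is set against the gas phase; 0.5 kcal/mol or less counts as about the same. The calculation finds a barrier of 29.0 kcal/mol in the gas phase.

Acetonitrile lowers the barrier by 0.7 kcal/mol in the conductor-like model and lowers it by 0.4 kcal/mol in SMD: the second counts as about the same as in the gas phase. Toluene lowers the barrier by 0.4 kcal/mol in the conductor-like model and lowers it by 0.3 kcal/mol in SMD: both count as about the same as in the gas phase. Between the two solvents in the conductor-like model the barrier differs by 0.3 kcal/mol, which counts as about the same.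

By charge is meant the IAO charge. The labelled atoms are C6, C7, O9, C4, C2 and C8 as drawn: at them C6-C8 forms, O9-C4 breaks, C7-O9 rises to a double bond, C4-C2 rises to a double bond, C6-C7 drops to a single bond and C2-C8 drops to a single bond. At the transition state the labelled atoms bear 0.15 e more charge, signs aside, than at the reactant end of the path. In every 100 steps computed alike whose labelled atoms bear over 0.10 e more charge, signs aside, at the transition state, acetonitrile in the conductor-like model lowers the barrier in 64, raises it in 15 and leaves it about the same in 21: this step belongs to the 64 with the lower barrier; in SMD acetonitrile leaves this step's barrier about the same.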